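How does the reaction `C=[CH:7][N:1](N)[CH:2](O)[NH:6]C>>N/[N:1]=[CH:2]/O.C=[CH:7][NH:6]C` run, and how high is its barrier?

Let us take it slowly and begin with what the drawing tells you. On the left, C2 carries a hydroxyl group and a hydrogen, and it is bonded to two nitrogens, N1 and N6. N1 bears an amino group and also the vinyl group, joined through C7. N6 bears a methyl group and a hydrogen. On the right, the vinyl group stands on N6 beside the methyl group and the hydrogen, while the other fragment keeps its hydroxyl group and amino group. No hydrogen changes place in the drawing.

Now count the changes. Two bonds break, N1-C7 and C2-N6. One bond forms, N6-C7. C2-N1 rises to a double bond. The four atoms in play are C2, N1, C7 and N6, and at the transition state they form a ring of four atoms. The drawing gives you neither the sequence of these changes nor their cost, so reasoning has to start there.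

Let me tell you how a forecaster who had only the structures reasoned. The forecaster reasoned that C2-N6 would be the weakest link. It reasoned that the hydroxyl group and N1 would push electron density into C2 as N6 departs. It expected this loosening to begin well before anything would happen at C7. The forecaster argued that N6 would then be free to close onto C7. The forecaster expected N6-C7 to form ahead of the loss of N1-C7 because C7 would need a new partner before it could leave N1. The forecaster pictured a path in two stages, with C2-N6 stretching in the first and the vinyl group migrating in the second. The forecaster judged the reaction roughly thermoneutral or mildly uphill, so the transition state should sit near the middle of the path. The forecaster thought a four-centre shift costly because the geometry at the migrating carbon would be awkward. It expected the hydroxyl group and N1 to repay only part of that cost.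

Now we can walk along the path itself, from the reactant end onward. Unless something else is named, an energy here is an electronic energy at B3LYP-D3(BJ)/def2-SVP in the gas phase, and a barrier is counted from the minimum at the reactant end of the path. The bond orders are of Wiberg's kind, in the IAO basis.

Stop at a point on the climb. Look at the gap between N6 and C7, and at the two bonds that must go. 26% into the stretch of the path in which the bonds change, the electronic energy at B3LYP-D3(BJ)/def2-SVP in the gas phase stands at 47.3 kcal/mol above the minimum at the reactant end of the path; N6-C7 is 1.94 Å long (bond order 0.27), N1-C7 is 1.52 Å long (0.93), C2-N6 is 1.47 Å long (0.94).

What to look at next is the top of the climb, the point of highest energy on the path. Where does the transition state lie? The transition state lies at 50% of the stretch of the path in which the bonds change. The blind forecast that the transition state would be central holds: judged by how far the bond changes have come, the transition state is central.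

How high is that top? The climb comes out as a barrier of 70.1 kcal/mol in electronic energy above the minimum at the reactant end of the path at B3LYP-D3(BJ)/def2-SVP in the gas phase. Beside it stands a barrier of 67.9 kcal/mol in electronic energy above the minimum at the reactant end of the path at ωB97M-V/def2-TZVP//B3LYP-D3(BJ)/def2-SVP in the gas phase. On the height, the blind forecast of 44.0 kcal/mol for the barrier in electronic energy above the minimum at the reactant end of the path at B3LYP-D3(BJ)/def2-SVP in the gas phase lies 26.1 kcal/mol under the calculated value.

Do the bonds change together or one after the other? Along the path N1-C7 changes before C2-N6, and along the path C2-N6 lags behind N6-C7. So the forecast that C2-N6 would loosen well before anything happened at C7 does not hold. As for the pair of bonds at C7, the blind forecast that N6-C7 would change before N1-C7 along the path has the numbers leaning for it: at the point on the climb they put N6-C7 ahead, though not by enough on every measure for a firm call. And the overall form of the path? The forecast that the path would run in two stages does not hold: along the path the bonds change in one stage.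

Now cross to the far side of the saddle point. Look again at the same three bonds, and at the energy that still remains. 99% into the stretch of the path in which the bonds change, the electronic energy at B3LYP-D3(BJ)/def2-SVP in the gas phase stands at 34.4 kcal/mol above the minimum at the reactant end of the path; N6-C7 is 1.39 Å long (bond order 1.12), N1-C7 is 2.69 Å long (0.00), C2-N6 is 2.21 Å long (0.10). The point at 99% of that stretch is not the path's end: its energy stands 30.4 kcal/mol above the minimum at the product end of the path. The calculation gives a reaction energy of 4.0 kcal/mol in electronic energy between the minima at the two ends of the path at B3LYP-D3(BJ)/def2-SVP in the gas phase.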